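Let us put the step on the board: `c12n(nc(c1CN(CC2)C(=O)c1cnc[nH]1)[C@:1]([O-:4])(OCC(F)(F)F)[NH2+:7]CCC)CCCc1ccccc1.[c:3]1(cccc[nH:2]1)=[O:8]>>c12c(n(nc2[C@:1]([OH:4])(OCC(F)(F)F)[NH:7]CCC)CCCc2ccccc2)CCN(C(c2cnc[nH]2)=O)C1.[n:2]1[c:3]([OH:8])cccc1`. The forecaster thought of charge separation on seeing it: in the gas phase the adduct should be poorly stabilised. The step is a proton relay by way of 2-pyridone that turns a zwitterionic tetrahedral adduct into the neutral form.

Let us read the drawing slowly. C1 bears four groups: N7 with its positive charge, O4 with its negative charge, the trifluoroethoxy group and a ring carbon. N7 carries H7. In the pyridone, N2 carries H2 and C3 carries O8 as a carbonyl. Across the two molecules we count four drawn changes: O4-H2 and H7-O8 form, while N7-H7 and N2-H2 break.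

The forecaster reasoned that only the neighbouring ammonium and the inductive pull of nearby groups should hold the alkoxide back. The forecaster reasoned that neutralising the charge separation should release a great deal of energy even after paying for the tautomer change in the shuttle. The forecaster argued that the two partners should be pre-organised in a cyclic arrangement for both transfers. The forecaster concluded that the barrier should be low.

The forecaster mistook the alkoxide for a much stronger base than the pyridone anion, though the neighbouring ammonium and trifluoroethoxy groups make it the weaker of the two, and so reasoned that H2 should go first. The forecaster judged that O8 should pick up H7 only as negative charge built on the ring. The forecaster pictured H2 in the transition state closer to O4 than to N2, with N2-H2 stretched and O4-H2 short.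

Now we turn to the calculation. Both geometries and energies are those of OrbMol v2, a neural network potential. The zero is the path's first minimum, in gas-phase electronic energy; at the start of the path the molecules lie together as a single complex.

Let us take the height of the step. The computation shows a 4.7 kcal/mol barrier. The blind forecast of 3.0 kcal/mol for the barrier lay 1.7 kcal/mol too low. For the whole step we note a reaction energy of -4.5 kcal/mol, between the minima at either end, where the products stay together as one complex. The barrier counts from a single arrangement and conformer of the partners, and a lower one is not ruled out.

We go on to H7. On the nitrogen side we write down N7-H7 measuring 1.06 Å in the path's first minimum, and beside it N7-H7 measuring 1.33 Å in the transition state. On the oxygen side the board gets H7-O8 measuring 1.18 Å at the saddle, and beside it H7-O8 measuring 0.99 Å at the path's product end.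

The bond orders are Wiberg's, computed with GFN2-xTB. The saddle point carries a bond order of 0.39 for N7-H7 at the transition state and a bond order of 0.48 for H7-O8. For the two bonds to H2 we have a bond order of 0.64 for N2-H2 and a bond order of 0.24 for O4-H2. These bond orders put H7 ahead of H2, so the guess that H2 would go first did not hold. The two carbon-oxygen bonds appear with a bond order of 1.18 for O4-C1 and a bond order of 1.31 for O8-C3.

Then the lengths around H2, beginning on the ring nitrogen. The reactant side has an N2-H2 length of 1.04 Å at the path's reactant end. At the saddle point we find N2-H2 of length 1.13 Å in the transition structure. The forecast of 1.35 Å for N2-H2 turned out 0.22 Å too long.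

On the other side of H2, the product has O4-H2 of length 0.99 Å at the product end of the path. The saddle point has O4-H2 of length 1.40 Å at the saddle. The forecast of 1.15 Å for O4-H2 turned out 0.25 Å too short. The potential imitates ωB97M-V/def2-TZVPD. The energy of the saddle point was lowered by three tenths of a kcal/mol, a correction fitted to DFT on similar steps. Electronic energies include no zero-point energy, and a hydrogen moves in this step.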